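In `CC(C)O[C@:1]1(C)[CH:3]=[CH:4][O:5]1>>CC(C)O/[C:1](C)=[CH:3]/[CH:4]=[O:5]`, the bond to be broken is O5-C1, and the bonds that change their order are O5-C4, C3-C1 and C4-C3. As drawn, from left to right, this step is a four-electron ring opening of a 2H-oxete. The reactant is built around a four-membered ring of three carbons and one oxygen. Its ring atoms run C1, C3, C4, O5, and O5 closes the ring back onto C1. The ring's double bond joins C3 and C4, and each of these two carbons carries one hydrogen. C4 is also bonded to O5, so the ring oxygen links a carbon of the double bond to the saturated carbon C1. Beyond its ring bonds to C3 and O5, C1 bears a methyl group and an isopropoxy group. It therefore carries two oxygens and four different substituents, and the reactant is drawn as one configuration at this stereocentre. The methyl group and the isopropoxy group stay attached to C1 throughout, and the bonds inside them stand outside the list of changes. O5-C1 breaks, and the ring opens to a chain. O5-C4 rises to a double bond, C3-C1 rises to a double bond, and C4-C3 drops to a single bond. The product is an open-chain aldehyde, with C4 as its carbonyl carbon, and C1 is now a doubly bonded carbon that bears the methyl and isopropoxy groups. As drawn, the isopropoxy group and C4 lie on opposite sides of the new double bond. On geometries from B3LYP-D3(BJ)/def2-SVP throughout: electronic energies in the gas phase, with barriers from the reactant at its lowest located minimum. Between B3LYP-D3(BJ)/def2-SVP and B3LYP-D3(BJ)/def2-TZVP this step's barrier moves by -2.0 kcal/mol: from 8.6 kcal/mol to 6.6 kcal/mol. Over 206 steps of the class, computed alike, that change has a median of -1.8 kcal/mol; its middle eight tenths run from -2.4 kcal/mol to -1.3 kcal/mol: this step lies inside that span. A next step of this class computed alike: its barrier at B3LYP-D3(BJ)/def2-SVP plus the class's median, give or take 0.6 kcal/mol, is what to expect at B3LYP-D3(BJ)/def2-TZVP: it held in eight of ten or more of these steps. For this step the sum is 6.8 kcal/mol and the barrier at B3LYP-D3(BJ)/def2-TZVP 6.6 kcal/mol: 0.2 kcal/mol apart, within the allowance.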